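`C[C:8](=[O:1])[N:5](c1cccc([N+](=O)[O-])c1)[SiH3:3]`

Si3-O1 is the bond to be made and Si3-N5 the bond to be broken in `C[C:8](=[O:1])[N:5](c1cccc([N+](=O)[O-])c1)[SiH3:3]>>C/[C:8]([O:1][SiH3:3])=[N:5]\c1cccc([N+](=O)[O-])c1`. As drawn, from left to right, this step is a 1,3-shift of a silyl group from nitrogen to oxygen.

What is the molecule on the left? It is an amide. C8 carries a methyl group, a double bond to O1 and a single bond to N5. N5 has three partners: C8, Si3 and a carbon of a benzene ring. That ring bears a nitro group meta to N5. Si3 carries three hydrogens, and N5 is its only other partner.

What is the molecule on the right? It is a silyl imidate, an isomer of the amide. O1 now has two partners, C8 and Si3. N5 also has two, C8 and the ring carbon.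

What becomes of the bonds at C8? N5-C8 rises to a double bond, and C8-O1 drops to a single bond. C8 keeps both heteroatoms as partners, so the old and the new partner of Si3 stand one atom apart.

The energies are electronic, in the gas phase; only the level of the energy changes: the geometries are those of B3LYP-D3(BJ)/def2-SVP; reaction energies are differences between the reactant and the product, each at its lowest located minimum. The reaction energy of this step is 1.4 kcal/mol at B3LYP-D3(BJ)/def2-SVP, -0.2 kcal/mol at B3LYP-D3(BJ)/def2-TZVP, a shift of -1.6 kcal/mol; the two levels give the reaction energy opposite signs. Among the 198 steps counted for this class, the median shift is -1.7 kcal/mol and eight of ten fall between -2.3 kcal/mol and -1.5 kcal/mol; this step is among those counted and lies inside that span. Given a further step of the class, the class's rule gives its reaction energy at B3LYP-D3(BJ)/def2-TZVP as the one at B3LYP-D3(BJ)/def2-SVP less 1.7 kcal/mol; the margin is 0.6 kcal/mol, as far as that span reaches from the median; it is the shift's spread that the margin measures: how near either level comes to the true value is another matter. Applied to this step, the rule turns 1.4 kcal/mol into -0.3 kcal/mol (less 1.7 kcal/mol); the value computed at B3LYP-D3(BJ)/def2-TZVP is -0.2 kcal/mol, 0.1 kcal/mol away, inside the margin.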